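Seen as drawn, the structures would turn a forecaster's first thought to the six-membered ring and its two saturated carbons. The reaction is `C[C:3]1=[CH:8][CH2:5][CH:6]=[C:9](Oc2ccccc2)[CH2:11]1>>C[c:3]1[cH:8][cH:5][cH:6][c:9](Oc2ccccc2)[cH:11]1.[H][H]`. As drawn, from left to right, this step is a loss of dihydrogen from a cyclohexa-1,4-diene to an arene. C5 and C11 stand opposite each other in the ring, H5 sits on C5 and H11 sits on C11. The H5-H11 bond forms, and the H5-C5 and C11-H11 bonds break. The methyl group sits on C3 and the phenoxy group on C9. Both groups flank C11, whereas C5 has unsubstituted ring carbons on either side.

The forecaster reasoned that a single transition state would carry all three bond changes. It argued that two strong carbon-hydrogen bonds would have to break at once in a cyclic six-electron arrangement. The forecaster pictured the two hydrogens as initially far apart, and it reasoned that ring puckering would have to bring them together. The forecaster expected the formation of the arene to drive the step forward, and it judged the release of energy to be moderate. The substituents should do little to the electronic picture, and they would at most lower the barrier slightly against the parent ring. The forecaster inferred a figure for the barrier from these points. It judged that bond breaking and bond making would be balanced, and that the transition state should be roughly central. It expected the H5-C5 bond to be strongly stretched at that point. Likewise it expected H5-H11 to be clearly formed yet still elongated compared with free dihydrogen.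

The energies come next. Barriers are counted from the reactant at its lowest located minimum; unless something else is named they are given in enthalpy, in the gas phase, at ωB97M-V/def2-TZVP//B3LYP-D3(BJ)/def2-SVP. The balance of the whole step comes to a reaction energy of -1.7 kcal/mol in enthalpy between the separate, relaxed molecules of the two sides at ωB97M-V/def2-TZVP//B3LYP-D3(BJ)/def2-SVP in the gas phase. The climb to the transition state comes out as a barrier of 47.4 kcal/mol in enthalpy above the reactant at its lowest located minimum at ωB97M-V/def2-TZVP//B3LYP-D3(BJ)/def2-SVP in the gas phase. The blind forecast of 43.0 kcal/mol for the barrier in enthalpy above the reactant at its lowest located minimum at ωB97M-V/def2-TZVP//B3LYP-D3(BJ)/def2-SVP in the gas phase was 4.4 kcal/mol too low.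

The geometry of the saddle point comes after that. The new molecule ends with an H5-H11 distance of 0.76 Å at the product end of the path, and the optimised saddle point has an H5-H11 distance of 1.03 Å at the transition state. The forecast of 1.05 Å for H5-H11 was 0.02 Å too long, which counts as a hit. On the carbon side, the H5-C5 bond starts at an H5-C5 distance of 1.11 Å at the reactant end of the path and reaches an H5-C5 distance of 1.51 Å at the transition state. The forecast of 1.45 Å for H5-C5 was 0.06 Å too short, which counts as a hit. Across the ring, the C11-H11 bond runs from a C11-H11 distance of 1.11 Å at the reactant end of the path to a C11-H11 distance of 1.50 Å at the transition state. H5-C5 at the transition state, 1.51 Å, and C11-H11, 1.50 Å, are about the same.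

The bond orders are of Wiberg's kind, in the IAO basis and the charges are IAO charges, at B3LYP-D3(BJ)/def2-SVP. The three bonds of the reacting hydrogens show a bond order of 0.43 for H5-H11 at the transition state, a bond order of 0.46 for H5-C5 and a bond order of 0.46 for C11-H11. Around C5 the ring has a bond order of 1.19 for C5-C8 and a bond order of 1.20 for C5-C6. Around C11 it has a bond order of 1.16 for C3-C11 and a bond order of 1.16 for C11-C9. The two ring bonds drawn double in the reactant show a bond order of 1.67 for C8-C3 and a bond order of 1.62 for C9-C6. The leaving hydrogens begin with H5 with a charge of 0.14 e at the reactant end of the path and H11 with a charge of 0.14 e. They arrive at H5 with a charge of 0.02 e at the transition state and H11 with a charge of 0.04 e. The saturated carbons begin with C5 with a charge of -0.24 e at the reactant end of the path and C11 with a charge of -0.27 e. They arrive at C5 with a charge of -0.14 e at the transition state and C11 with a charge of -0.19 e.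

How far have the bonds come? H5-H11 has covered 43% of the way to its product bond order. H5-C5 has covered 51% of the way to its product bond order, and C11-H11 has covered 50% of the way to its product bond order. H5-C5 and C11-H11 are about equally far along at the transition state, and along the path H5-C5 and C11-H11 change together. Along the path the bonds change in one stage. On average the three forming and breaking bonds stand at 48% of their change in bond order at the transition state. The blind forecast that the transition state would be central holds: this is a central transition state.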